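`C[C:2](=O)[C@@:8]1(c2ccoc2)[CH:3]=[CH:5][CH:7]=[CH:1]1>>C[C:2](=O)[C@@H:3]1[C:8](c2ccoc2)=[CH:1][CH:7]=[CH:5]1`

`COC(=O)C[C@:8]1([C:2](C)=O)[CH:3]=[CH:5][CH:7]=[CH:1]1>>COC(=O)C[C:8]1=[CH:1][CH:7]=[CH:5][C@@H:3]1[C:2](C)=O`

The two reactions drawn here belong to one class: read from left to right, each is a [1,5]-sigmatropic shift of an acyl group around a cyclopentadiene ring.

Only the group on C8 differs: a 3-furyl ring in the 3-furyl member, and in the (methoxycarbonyl)methyl member a (methoxycarbonyl)methyl group, which is a methylene carrying the ester group. Everything else in the two reactants is the same. Each reactant is built on a five-membered carbon ring with two ring double bonds and one saturated ring carbon. That saturated carbon is C8, and it bears the changed group and an acetyl group, attached through its carbonyl carbon C2. Going round the ring from C8, the atoms run C3, C5, C7, C1, with the double bonds between C3 and C5 and between C7 and C1. In both reactions C2-C8 breaks and C2-C3 forms, and C3 is the ring neighbour of C8. In the ring, C8-C1 and C5-C7 each rise to a double bond, and C3-C5 and C7-C1 each drop to a single bond. The changed group sits directly on C8, an atom of the breaking bond, and stays there. Each product is again a cyclopentadiene: C3 is now the saturated ring carbon, bearing its hydrogen and the acetyl group, and C8 is a double-bonded ring carbon holding the changed group.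

No structure is optimised anew for the other kind of energy: geometries and harmonic frequencies are those of B3LYP-D3(BJ)/def2-SVP; gaps of 1.0 kcal/mol or less are left uncalled; a barrier means, for both members, the height above the reactant at its lowest located minimum; the numbers compared are barriers at B3LYP-D3(BJ)/def2-SVP in the gas phase; for the free energies every molecule counts as an ideal gas at 1 atm and 298.15 K.

In electronic energy the barrier is 19.0 kcal/mol for the 3-furyl member and 20.3 kcal/mol for the (methoxycarbonyl)methyl member; the gap is 1.3 kcal/mol, and the lower barrier is the 3-furyl member's.

The barriers in free energy are 18.6 kcal/mol for the 3-furyl member and 20.1 kcal/mol for the (methoxycarbonyl)methyl member: the 3-furyl member has the lower one, by 1.5 kcal/mol.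

With the change of the kind of energy the 3-furyl member's barrier moves by -0.4 kcal/mol and the (methoxycarbonyl)methyl member's by -0.2 kcal/mol: the gap (the (methoxycarbonyl)methyl member's barrier less the 3-furyl member's) goes from +1.3 kcal/mol to +1.5 kcal/mol and so moves by 0.2 kcal/mol.

Across 155 counted pairs of 129 reactions in this class, a barrier's move has a median size of 0.6 kcal/mol, a gap's move one of 0.5 kcal/mol, and eight of ten gaps move by no more than 1.0 kcal/mol; the order that is called in electronic energy, in 65 pairs, stands in free energy in 55, is turned round in none and is too close to call in 10; this pair is among those counted.

If a further pair of this class is in question, the gap in electronic energy stands for the gap in free energy, give or take 1.0 kcal/mol in eight cases of ten; a single barrier moves further, though by less than twice as much: 0.6 kcal/mol in the median against 0.5 kcal/mol; what is counted is how the change of the kind of energy carries through a pair, not the error of the harmonic treatment.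

Here the gap moves by 0.2 kcal/mol and so lies within the 1.0 kcal/mol that eight of ten keep; the order of the two holds, with the 3-furyl member the lower in electronic energy as in free energy.

How often such an estimate holds was counted on some computed cases of the class; for further cases it may hold less often.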